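The reactant `[H]/[N:2]=[CH:8]/C[C:7](C)([C:9]#C)[OH:6]` carries its reacting groups on a short chain. C7 is a tertiary carbinol carbon: it bears a methyl group, the hydroxyl group made of O6 and H6, the alkynyl carbon C9, and a methylene group. That methylene group links C7 to C8, the imine carbon, which is doubly bonded to N2. N2 bears one hydrogen of its own.

Which bonds must change to reach `C#[C:9][CH:8](C[C:7](C)=[O:6])[NH2:2]`? The alkynyl group moves from one carbon to the other: C7-C9 breaks and C8-C9 forms. The hydroxyl hydrogen moves as well: O6-H6 breaks and N2-H6 forms. In the drawn structures C7-O6 rises to a double bond, and C8-N2 drops to a single bond. The methyl group, the methylene group and the terminal alkyne carbon are bonded alike on both sides. The reacting atoms O6, C7, C9, C8, N2 and H6 form a ring of six atoms at the transition state.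

What would one expect from the structures alone? The forecaster reasoned that the six atoms could close into a cycle, so that the path would run in a single stage with no intermediate. It reasoned that H6 is light and N2 basic, so that O6-H6 would change before C7-C9. The forecaster pictured charge gathering on O6 and pushing the alkynyl group off C7. The forecaster thought that breaking the bond from C7 to the alkynyl carbon would be costly, and it thought that the hydrogen shift and the new carbonyl group would ease that cost. The forecaster argued that the heavy-atom changes define the saddle point, and it expected a central transition state.

Two conventions come before the numbers. Throughout, by bond order is meant the Wiberg bond order in the IAO basis, by charge the IAO charge. Further, energies are given in electronic energy at B3LYP-D3(BJ)/def2-SVP in the gas phase, unless something else is named, and a barrier is counted from the minimum at the reactant end of the path.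

Where does H6 stand between its two partners on the way up? The calculation finds that at 24% of the stretch of the path in which the bonds change the electronic energy at B3LYP-D3(BJ)/def2-SVP in the gas phase is 38.6 kcal/mol above the minimum at the reactant end of the path, with C8-C9 at 2.40 Å (bond order 0.07), N2-H6 at 1.20 Å (0.55), C7-C9 at 1.74 Å (0.78), O6-H6 at 1.38 Å (0.34).

The next thing to look at is the alkynyl carbon C9 between C7 and C8, close to the top of the path. There, at 49% of that stretch the energy is 47.3 kcal/mol, with C8-C9 at 2.22 Å (bond order 0.29), N2-H6 at 1.06 Å (0.76), C7-C9 at 2.02 Å (0.41), O6-H6 at 1.69 Å (0.13).

Where is the top itself? In the calculation the transition state lies at 45% of the stretch of the path in which the bonds change. On the question of position, the blind forecast that the transition state would be central does not hold: judged by how far the bond changes have come, the transition state is late.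

Do the bonds change one by one or as a group? For the two bonds to H6, along the path O6-H6 and N2-H6 change together. For the new carbon-carbon bond, along the path C8-C9 lags behind O6-H6. As to the sequence of hydrogen loss and carbon-carbon cleavage, the blind forecast that O6-H6 would change before C7-C9 along the path has the numbers leaning its way: they put O6-H6 ahead, though not by enough on every measure for a firm call. The forecast that the path would run in one stage holds: along the path the bonds change in one stage.

How high is the climb? The path's own level yields a 47.6 kcal/mol barrier in electronic energy above the minimum at the reactant end of the path at B3LYP-D3(BJ)/def2-SVP in the gas phase. A single-point energy on the same geometries comes out as a 51.1 kcal/mol barrier in electronic energy above the minimum at the reactant end of the path at ωB97M-V/def2-TZVP//B3LYP-D3(BJ)/def2-SVP in the gas phase. Regarding the height, the blind forecast of 37.0 kcal/mol for the barrier in electronic energy above the minimum at the reactant end of the path at B3LYP-D3(BJ)/def2-SVP in the gas phase lies 10.6 kcal/mol under the calculated value.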